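`O=[S@:5]1[CH2:9][CH:1]=[CH:8][C@@H:6](c2ccccc2F)[O:4]1>>O=[S:5]=[O:4].Fc1ccccc1/[CH:6]=[CH:8]\[CH:1]=[CH2:9]`

`O=[N+]([O-])c1cccc([C@H:6]2[CH:8]=[CH:1][CH2:9][S@@:5](=O)[O:4]2)c1>>O=[N+]([O-])c1cccc(/[CH:6]=[CH:8]\[CH:1]=[CH2:9])c1.O=[S:5]=[O:4]`

Read from left to right, both reactions drawn here are of one class: each is a retro-hetero-Diels-Alder loss of sulfur dioxide from a sultine to a diene.

The core is the same in the 2-fluorophenyl member and the 3-nitrophenyl member. Each starts from a six-membered ring that runs S5, C9, C1, C8, C6, O4 and back to S5. S5 is the sulfur, and it carries a second oxygen, doubly bonded and outside the ring. C9 is a methylene carbon, C1 and C8 are joined by a double bond, and C6 is a ring carbon bound to O4, with one hydrogen and an aryl group on it.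

Two bonds break: C9-S5 and C6-O4. No new bond joins atoms that were apart. The remaining changes are in bonds already there: C9-C1 rises to a double bond, C8-C6 rises to a double bond, C1-C8 drops to a single bond, and O4-S5 rises to a double bond.

The one group that is changed is the aryl group, and it sits directly on C6, a carbon whose bond to O4 breaks. In the 2-fluorophenyl member, the fluorine stands on the aryl carbon next to the one bound to C6. In the 3-nitrophenyl member, one aryl carbon lies between the carbon bound to C6 and the carbon bearing the nitro group.

S5, O4 and the second oxygen leave as sulfur dioxide. The other product is a diene, its four-carbon chain running C9, C1, C8, C6, with the aryl group on C6 at the chain's end.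

The kind of energy and the medium stay the same throughout: electronic energy, in the gas phase; either member's barrier starts from the reactant at its lowest located minimum; at 1.0 kcal/mol or less a gap counts as too close to call; the energies at both levels rest on the geometries optimised at B3LYP-D3(BJ)/def2-SVP. The members are compared by their exo transition states, and the endo ones are left out.

At B3LYP/def2-SVP, the 2-fluorophenyl member has a barrier of 24.4 kcal/mol and the 3-nitrophenyl member one of 22.3 kcal/mol; between the two lies a gap of 2.1 kcal/mol, the 3-nitrophenyl member being the lower.

At B3LYP-D3(BJ)/def2-SVP the barrier is 22.4 kcal/mol for the 2-fluorophenyl member and 20.3 kcal/mol for the 3-nitrophenyl member: the two lie 2.1 kcal/mol apart, and the 3-nitrophenyl member has the lower barrier.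

With the change of level the 2-fluorophenyl member's barrier moves by -2.0 kcal/mol and the 3-nitrophenyl member's by -2.0 kcal/mol; the gap, the 3-nitrophenyl member's barrier less the 2-fluorophenyl member's, stays at -2.1 kcal/mol: no move, to the tenth.

For the 240 pairs counted in this class, which 221 reactions make up, 0.4 kcal/mol is the median size of a barrier's move and 0.2 kcal/mol that of a gap's; eight of ten gaps move by 0.6 kcal/mol or less; among the 113 pairs with a called gap at B3LYP/def2-SVP the order is the same at B3LYP-D3(BJ)/def2-SVP for 105, the other way round for none and too close to call for 8; the count holds this pair too.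

When a further pair of the class is taken up, the gap at B3LYP/def2-SVP carries over to B3LYP-D3(BJ)/def2-SVP as it is, within 0.6 kcal/mol in eight cases of ten; a single barrier is another matter: its median move, 0.4 kcal/mol, is at least twice the gap's, 0.2 kcal/mol; how true either level is lies outside these numbers.

This pair's gap moves by 0.0 kcal/mol, within the 0.6 kcal/mol that eight of ten keep; the pair's order holds: the 3-nitrophenyl member has the lower barrier at B3LYP/def2-SVP and at B3LYP-D3(BJ)/def2-SVP.

How often such an estimate holds was counted on some computed cases of the class; for further cases it may hold less often.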